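In `[CH3:6][OH:1].Clc1cccc([N:5]=[CH2:7])c1>>[CH2:6]=[O:1].Clc1cccc([NH:5][CH3:7])c1` the bonds to be made are H6-C7 and H1-N5, and the bonds to be broken are H6-C6 and O1-H1.

The step drawn here, read from left to right, is an uncatalysed transfer of two hydrogens from an alcohol to an imine.

The alcohol is methanol, `[CH3:6][OH:1]`. Its carbon, C6, carries three hydrogens and the oxygen O1, and O1 carries one hydrogen, H1. H6 is one of the three hydrogens on C6, and the other two stay on that carbon throughout. Methanol has no further heavy atom, so nothing but hydrogen sits at C6 and O1 beyond the carbon-oxygen bond itself.

The imine is `[CH2:7]=[N:5]c1cccc(Cl)c1`. Its double bond joins C7 and N5. C7 is a terminal methylene carbon with two hydrogens and nothing else. N5 has no hydrogen as drawn; its other substituent is a six-membered benzene ring. That ring carries a chlorine on the carbon meta to the one bonded to N5. The ring bonds and the carbon-chlorine bond stand outside the list of bonds that change. No atom in any of the four structures carries a formal charge.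

The two hydrogens end up on different atoms of the imine. H6 is bonded to carbon on both sides of the arrow, to C6 on the left and to C7 on the right. H1 is bonded to O1 on the left and to N5 on the right.

The alcohol ends as formaldehyde, `[CH2:6]=[O:1]`. C6-O1 rises to a double bond. C6 now bears two hydrogens, and O1 bears none.

The imine ends as the secondary amine `[CH3:7][NH:5]c1cccc(Cl)c1`. C7-N5 drops to a single bond. C7 is now a methyl carbon, and N5 now bears a hydrogen.

In this class two molecules meet at the saddle point; level, geometries and harmonic frequencies: B3LYP-D3(BJ)/def2-SVP; ideal gases, 298.15 K, 1 atm each; barriers count from the separated molecules. From electronic to Gibbs free energy a barrier adds three changes: zero-point energy, thermal enthalpy, and entropy times minus the temperature. 17.1 kcal/mol in electronic energy, 27.4 kcal/mol in free energy: a correction of +10.3 kcal/mol. Two molecules become one unit at the saddle point, so free motion turns into vibration: the entropy term alone comes to +13.0 kcal/mol. Over 76 counted reactions of the class: a median of +10.6 kcal/mol, +10.0 kcal/mol to +12.3 kcal/mol for four in five; here it lies inside that range. What to try on a further reaction of the class: add 10.6 kcal/mol, allow a margin of 1.7 kcal/mol; at least four cases in five stayed inside that. 17.1 kcal/mol plus 10.6 kcal/mol makes 27.7 kcal/mol; computed: 27.4 kcal/mol; the gap, 0.3 kcal/mol, lies inside the margin.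

How often such an estimate holds was counted on some computed cases of the class; for further cases it may hold less often.

On the same geometries the more reliable ωB97M-V/def2-TZVP gives this step an electronic barrier of 28.8 kcal/mol.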